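`CC(C)(C)/[CH:3]=[CH:8]/[CH2:1][B:2](F)F>>CC(C)(C)[C@H:3]([CH:8]=[CH2:1])[B:2](F)F`

`C[Si](C)(C)/[CH:3]=[CH:8]/[CH2:1][B:2](F)F>>C[Si](C)(C)[C@H:3]([CH:8]=[CH2:1])[B:2](F)F`

Each of the two reactions drawn here, read from left to right, is a 1,3-borotropic shift of an allylboron compound.

The single change between the two structures is the group on C3: the tert-butyl member has a tert-butyl group there, and the trimethylsilyl member has a trimethylsilyl group. Each of these groups holds three methyl groups on one central atom, a carbon in the tert-butyl member and a silicon in the trimethylsilyl member, and that central atom is bonded directly to C3. Everything else in the two molecules is drawn alike. Each reactant is a chain with a carbon-carbon double bond between C3 and C8, then the methylene carbon C1, then the boron atom B2, which carries two fluorines. In both reactions, B2-C3 forms and B2-C1 breaks. C8-C3 drops to a single bond, and C1-C8 rises to a double bond. The changed group sits on C3, an atom that gains a bond to boron. In each product, C3 carries a hydrogen, the group, B2 and C8, and is drawn as a stereocentre with one defined configuration. C8 and C1 now make a terminal vinyl group, and both fluorines remain on B2.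

Both kinds of energy are asked on one set of geometries, optimised at B3LYP-D3(BJ)/def2-SVP, with the harmonic frequencies from there; either member's barrier starts from the reactant at its lowest located minimum; the numbers compared are barriers at B3LYP-D3(BJ)/def2-SVP in the gas phase; at 1.0 kcal/mol or less a gap counts as too close to call; a free energy here means 298.15 K and an ideal gas at 1 atm for every molecule.

In electronic energy one finds a barrier of 31.6 kcal/mol for the tert-butyl member and of 29.1 kcal/mol for the trimethylsilyl member, a gap of 2.5 kcal/mol with the trimethylsilyl member as the lower.

For the tert-butyl member the barrier in free energy is 33.5 kcal/mol, for the trimethylsilyl member it is 31.5 kcal/mol: the two lie 2.0 kcal/mol apart, and the trimethylsilyl member has the lower barrier.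

From electronic energy to free energy the tert-butyl member's barrier moves by +1.9 kcal/mol and the trimethylsilyl member's by +2.4 kcal/mol; the gap, the trimethylsilyl member's barrier less the tert-butyl member's, goes from -2.5 kcal/mol to -2.0 kcal/mol: a move of 0.5 kcal/mol.

For the 90 pairs counted in this class, which 91 reactions make up, 2.5 kcal/mol is the median size of a barrier's move and 0.6 kcal/mol that of a gap's; eight of ten gaps move by 1.0 kcal/mol or less; counted over the 56 pairs whose gap is called in electronic energy: the same order in free energy in 52, the other order in none, too close to call in 4; the count holds this pair too.

For a further pair of this class, what the gap is in electronic energy serves as the estimate in free energy, and 1.0 kcal/mol is what eight of ten keep within; against a gap's 0.6 kcal/mol, a barrier's own median move is 2.5 kcal/mol: twice as much or more; these numbers leave aside how near the harmonic treatment comes to the truth.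

For this pair the gap's move is 0.5 kcal/mol: within the 1.0 kcal/mol of eight in ten; and the order stands: the lower barrier is the trimethylsilyl member's in electronic energy and in free energy.

How often such an estimate holds was counted on some computed cases of the class; for further cases it may hold less often.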